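The step is drawn as `N#Cc1cccc([S@@:6](=O)[O:4][CH2:1][C:9]#[CH:3])c1>>N#Cc1cccc([S@:6](=O)([CH:3]=[C:9]=[CH2:1])=[O:4])c1`. On the left, S6 bears the aryl ring with its cyano group, a terminal oxygen and the oxygen O4. O4 leads to the methylene carbon C1, and C1 carries the alkyne unit, with C9 as its internal carbon and C3 as its terminal carbon. On the right, S6 is bonded directly to C3, and C3, C9 and C1 make up an allene with a methylene end at C1. The step drawn here, read from left to right, is a [2,3] rearrangement of a propargyl sulfinate to an allenyl sulfone. As drawn, C3-S6 forms and C1-O4 breaks. C3-C9 drops to a double bond, C9-C1 rises to a double bond, and O4-S6 rises to a double bond. S6, O4, C1, C9 and C3 are the reacting atoms, and at the transition state they form a ring of five atoms.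

From the structures, the forecaster reasoned that the cyano-bearing ring would make S6 a somewhat weaker nucleophile toward C3 and raise the barrier a little. It reasoned that the driving force toward the sulfone would hold the barrier in check. The forecaster pictured a somewhat dissociative transition state. C1-O4 was expected to stretch a good deal, with partial positive charge on the propargyl fragment. The new C3-S6 bond should still be long at that point, since a large sulfur atom would make long bonds anyway. The forecaster concluded that cleavage of C1-O4 would be further advanced than formation of C3-S6.

The optimised saddle point has a single imaginary frequency of 174i cm-1 and C3-S6 at 1.94 Å and C1-O4 at 1.58 Å at the transition state. Reference points for these two bonds are C1-O4 at 1.43 Å at the reactant end of the path and C3-S6 at 1.80 Å at the product end of the path. The blind forecast of 2.45 Å for C3-S6 at the transition state came out 0.51 Å too long. For the breaking bond, the forecast of 2.05 Å for C1-O4 came out 0.47 Å too long.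

How far has each bond come? By bond order is meant the Wiberg bond order in the IAO basis, by charge the IAO charge, at B3LYP-D3(BJ)/def2-SVP. On that measure, C3-S6 has made 82% of its change in bond order at the transition state, while C1-O4 has made 22% of its change in bond order. Along the path C3-S6 changes before C1-O4. The blind forecast that C1-O4 would be further along than C3-S6 at the transition state does not hold: at the transition state, C3-S6 is further along than C1-O4. On average the two forming and breaking bonds stand at 52% of their change in bond order at the transition state, and the transition state is central. The path has a single stage.

How high is the climb to this point? The level is PBE0-D3(BJ)/def2-TZVP//B3LYP-D3(BJ)/def2-SVP in the gas phase and the energies are given in electronic energy, unless something else is named; a barrier is counted from the minimum at the reactant end of the path. The calculation gives a barrier of 22.1 kcal/mol in electronic energy above the minimum at the reactant end of the path at PBE0-D3(BJ)/def2-TZVP//B3LYP-D3(BJ)/def2-SVP in the gas phase. The blind forecast of 24.0 kcal/mol for the barrier in electronic energy above the minimum at the reactant end of the path at PBE0-D3(BJ)/def2-TZVP//B3LYP-D3(BJ)/def2-SVP in the gas phase came out 1.9 kcal/mol too high, which counts as a hit. For the whole step, the computed result is a reaction energy in electronic energy between the minima at the two ends of the path at PBE0-D3(BJ)/def2-TZVP//B3LYP-D3(BJ)/def2-SVP in the gas phase that comes to -19.0 kcal/mol.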